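The bonds to be made in `CC(C)/[CH:8]=[S+:1]/[O-:2].c1ccc(C[C:9]#[CH:6])nc1>>CC(C)[C@H:8]1[S:1][O:2][C:9](Cc2ccccn2)=[CH:6]1` are C8-C6 and O2-C9, and no bond breaks.

The step drawn here, read from left to right, is a 1,3-dipolar cycloaddition of a sulfine (a thiocarbonyl oxide) to an alkyne.

This sulfine has two forms, and this step starts from the one with the larger group on carbon across from the oxygen; its barrier and reaction energy count from that form alone.

The sulfine is a chain of three atoms, C8, S1 and O2, with a formal positive charge on S1 and a formal negative charge on O2. C8 carries one hydrogen and an isopropyl group. The alkyne has its triple bond between C6 and C9. C6 is the terminal carbon and bears one hydrogen, while C9 bears a methylene group that joins it to a pyridine ring, at the ring carbon next to the nitrogen. The two new bonds tie the ends of the chain to the alkyne carbons: C8 is joined to the terminal C6, and O2 to C9, the carbon with the methylene group. C8-S1, drawn as a double bond in the sulfine, drops to a single bond, and C6-C9 drops from a triple to a double bond. The product is a neutral five-membered ring of C8, S1, O2, C9 and C6, with no formal charge on S1 or O2. S1 has two single bonds in this ring, one to C8 and one to O2. C8 now bears four different substituents, namely hydrogen, the isopropyl group, S1 and C6, and it is drawn as a stereocentre with one defined configuration.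

The level is B3LYP-D3(BJ)/def2-SVP throughout, and the kind of energy is electronic; no structure was relaxed in a solvent model: each such model acts on the gas-phase geometries as they are; as its zero a barrier has the separated molecules.

This step's barrier stands at 8.2 kcal/mol in the gas phase and at 9.8 kcal/mol in a conductor-like polarizable continuum model of toluene; that makes a shift of +1.6 kcal/mol.

Among the steps counted for the class, 695 in all, the shifts centre on a median of +1.7 kcal/mol, with eight of ten inside +0.9 kcal/mol to +2.3 kcal/mol; this step, itself counted, lies within that span.

Where a further step of this class comes in, the class's rule gives that step's barrier in the conductor-like model of toluene as the one in the gas phase plus 1.7 kcal/mol, the margin being 0.8 kcal/mol, the span's greatest distance from the median; such a margin leaves the continuum model's own error aside.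

Worked through for this step, 8.2 kcal/mol plus 1.7 kcal/mol equals 9.9 kcal/mol; in the conductor-like model of toluene the calculation finds 9.8 kcal/mol, and that leaves 0.1 kcal/mol, inside the margin; with nothing added the gap would be 1.6 kcal/mol. A basis as small as def2-SVP describes oxidised sulfur poorly. This step's gas-phase barrier is better taken from ωB97M-V/def2-TZVP, which on the same geometries gives 20.3 kcal/mol.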